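`CC(=O)[CH:6]=[N+:9]=[N-:7].CCO[C:3]#[CH:8]>>CCO[C:3]1=[CH:8][N:7]=[N:9][C@H:6]1C(C)=O`

`C[CH:6]=[N+:9]=[N-:7].CCO[C:3]#[CH:8]>>CCO[C:3]1=[CH:8][N:7]=[N:9][C@@H:6]1C`

The two reactions shown share their class: either one, taken from left to right as drawn, is a 1,3-dipolar cycloaddition of a diazo compound to an alkyne.

Both reactions have the same alkyne on the left-hand side, with an ethoxy group on C3 and a hydrogen on C8. Beside it in each stands a diazo compound, whose chain C6, N9, N7 has a positive formal charge on N9 and a negative one on N7. The right-hand side of each holds one molecule, with a ring of five atoms joined in the order C3, C8, N7, N9, C6. That ring contains two bonds absent from the left-hand side: C6-C3 forms and N7-C8 forms. No bond breaks. C3-C8, a triple bond on the left, drops to a double bond, C6-N9 drops to a single bond, and the formal charges on N9 and N7 are gone. The one group that is changed stands on C6. In the acetyl member it is an acetyl group, bonded to C6 through its carbonyl carbon, with the oxygen two bonds from C6. In the methyl member it is a methyl group. On the left-hand side C6 is the diazo carbon, and on the right-hand side it is the ring carbon between C3 and N9, so the group sits on an atom whose bonds change, in both members and on both sides.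

Reaction energies are ranked with their signs, the more negative being the lower, and not ranked at 1.0 kcal/mol or less apart; the same structures, those optimised in the gas phase, are used in both media; the level B3LYP-D3(BJ)/def2-SVP and electronic energy are common to the four reaction energies; right-hand side less left-hand side, taken between the separate, relaxed molecules of the two sides: that is either member's reaction energy. Taken in the gas phase, the reaction energy is -54.3 kcal/mol in the acetyl member's case and -65.4 kcal/mol in the methyl member's: a difference of 11.1 kcal/mol, and the methyl member lies lower. For the reaction energy in a conductor-like polarizable continuum model of toluene the calculation returns -54.5 kcal/mol for the acetyl member and -66.4 kcal/mol for the methyl member: the methyl member is lower in reaction energy by 11.9 kcal/mol. On paper, the methyl member's reaction forwards and the acetyl member's backwards add up to an exchange, whose energy is the methyl member's reaction energy less the acetyl member's. The acetyl member's reaction energy shifts by -0.2 kcal/mol between the gas phase and the conductor-like model of toluene; the methyl member's shifts by -1.0 kcal/mol: the difference goes from -11.1 kcal/mol to -11.9 kcal/mol, a change of 0.8 kcal/mol. From 315 reactions of this class 329 pairs were formed and counted: signs aside, the median is 0.5 kcal/mol for a reaction energy's shift and 0.3 kcal/mol for a difference's change, and 0.8 kcal/mol bounds the change in eight pairs out of ten; a lower member can be named in the gas phase in 261 pairs: in the conductor-like model of toluene the same member is lower in 241, the other in none, and the call is too close in 20; this pair was itself counted. If the pair is a new one of this class, the difference in the conductor-like model of toluene can be put equal to the one in the gas phase, a rule that is off by 0.8 kcal/mol or less eight times out of ten; of the 261 ranked pairs the ranking survives in 241; the 0.3 kcal/mol of a difference compares with 0.5 kcal/mol for a reaction energy on its own: larger, though not double; agreement between the two settings is counted; the accuracy of the continuum model is a separate matter. This pair's own difference changes by 0.8 kcal/mol between the two settings, within the rule's 0.8 kcal/mol; the ranking is the same both times: the methyl member lies lower in the gas phase and in the conductor-like model of toluene.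

How often such an estimate holds was counted on some computed cases of the class; for further cases it may hold less often.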